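What does the top of the climb look like in `C[C:6]#[N+:3][CH2-:5].CC(C)(C)[C:8]#[CH:7]>>CC(C)(C)[C:8]1=[CH:7][CH2:5][N:3]=[C:6]1C`, and how high is that climb?

Before any calculation, the forecaster thought of C5 straight away: this carbanion end should carry a high-lying occupied orbital and should reach for C7. Let us read the drawing with that thought in mind.

As drawn, from left to right, this step is a 1,3-dipolar cycloaddition of a nitrile ylide to an alkyne. Partner A is `[CH2-:5][N+:3]#[C:6]C`, which bears N3, C5 and C6, and partner B is `[CH:7]#[C:8]C(C)(C)C`, which bears C7 and C8. In the drawing, C5 is a methylene end with a formal negative charge, bonded to N3, which has a formal positive charge and a triple bond to C6. C6 bears a methyl group. In partner B, C7 is the terminal carbon and C8 bears the tert-butyl group. Two bonds form, C6-C8 and C5-C7. The product, `CC1=NCC=C1C(C)(C)C`, holds a five-membered ring.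

Now back to the forecast. The forecaster judged that C7 would be the easier end to reach, and that the main interaction would be C5 reaching for it. The forecaster expected C6-C8 to stay long, since C6 would have to bend out of its straight line and the tert-butyl group would push the approach apart. At the saddle point, then, C5-C7 should be the short contact and C6-C8 should be the long one. The forecaster expected an early transition state and a small electronic barrier, since partner A should be very reactive and the step should release a great deal of energy. The forecaster reasoned that the free-energy cost would come chiefly from bringing two molecules together, and that freezing their relative motion would add an entropic penalty to a low hump.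

Let us go to the calculation and take the geometry of the saddle point. The path runs in one stage, and the saddle point has a single imaginary frequency of 354i cm-1.

Start with the contact at the tert-butyl end. The optimised structure has C6-C8 at 2.56 Å at the transition state; the forecast of 2.75 Å for C6-C8 was 0.19 Å too long. Turning to the terminal carbon of partner B, the same structure has C5-C7 at 2.41 Å, and the forecast of 2.20 Å for C5-C7 was 0.21 Å too short. C5-C7 at the transition state, 2.41 Å, is shorter than C6-C8, 2.56 Å. For scale, compare C6-C8 at 1.50 Å at the product end of the path and C5-C7 at 1.50 Å.

How far have the two new bonds come at the saddle point? The charges are IAO charges and the bond orders are of Wiberg's kind, in the IAO basis, at B3LYP-D3(BJ)/def2-SVP. In those terms the structure has a bond order of 0.19 for C6-C8 at the transition state and a bond order of 0.22 for C5-C7. The two neighbouring bonds carry a bond order of 2.65 for C8-C7 and a bond order of 1.47 for C5-N3. C6-C8 has made 18% of its change in bond order, and C5-C7 has made 22% of its change in bond order. At the transition state, C5-C7 and C6-C8 are about equally far along, and the structure has a synchronicity of 0.90 at the transition state. On average the two forming bonds stand at 20% of their change in bond order at the transition state. On where the saddle point stands along the path, the blind forecast that the transition state would be early holds: the transition state is early.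

The motion across the top deserves a look as well. C6-C8 makes up 25% of the stretching of the two forming bonds in the imaginary mode, and C5-C7 makes up 75% of the stretching of the two forming bonds in the imaginary mode. Charge passes between the molecules too: partner A has given up 0.10 e of charge at the transition state, and partner B has taken up 0.10 e of charge at the transition state. For the frontier orbitals, the gap from the HOMO of partner A to the LUMO of partner B at B3LYP-D3(BJ)/def2-SVP, 6.7 eV, is smaller than the gap from the HOMO of partner B to the LUMO of partner A at B3LYP-D3(BJ)/def2-SVP, 7.1 eV.

That leaves the energy, the second half of your question. The setting, unless another is named: free energy (harmonic, 1 atm), ωB97M-V/def2-TZVP//B3LYP-D3(BJ)/def2-SVP, the gas phase, with a barrier measured from the separated molecules. For the step as drawn, the calculation has a reaction energy of -75.0 kcal/mol at ωB97M-V/def2-TZVP//B3LYP-D3(BJ)/def2-SVP in the gas phase, in free energy (harmonic, 1 atm), between the separate, relaxed molecules of the two sides. The climb to the saddle point comes out as a barrier of 20.7 kcal/mol at ωB97M-V/def2-TZVP//B3LYP-D3(BJ)/def2-SVP in the gas phase, in free energy (harmonic, 1 atm), above the separated molecules, and the blind forecast of 17.0 kcal/mol for the barrier in free energy (harmonic, 1 atm) above the separated molecules at ωB97M-V/def2-TZVP//B3LYP-D3(BJ)/def2-SVP in the gas phase was 3.7 kcal/mol too low.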